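The molecule as drawn is a short carbon chain with an aldimine at one end, a methyl-bearing carbon in the middle and a carbon carrying two amino groups and one hydrogen at the other end; the product is an amidine joined through the same middle carbon to an aminomethyl group.

`[H]/[N:5]=[CH:4]/C(C)[CH:6](N)[NH2:7]>>[H]/[N:7]=[C:6](\N)C(C)[CH2:4][NH2:5]`

Two hydrogens change places: C6-H6 and N7-H7 break, C4-H6 and N5-H7 form, and the reacting atoms close a ring of six atoms at the transition state.

Bond by bond, the Wiberg order (IAO basis, at B3LYP-D3(BJ)/def2-SVP) at the reactant end of the path, then at the transition state, then at the product end: C4-H6 0.00, 0.47, 0.94; N5-H7 0.03, 0.16, 0.89; C6-H6 0.92, 0.29, 0.00; N7-H7 0.89, 0.74, 0.03; C6-N7 1.00, 1.30, 1.78; C4-N5 1.97, 1.51, 1.04.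

C6-H6 is the bond from the diamino carbon to its only hydrogen, and N5-H7 joins the imine nitrogen to a hydrogen of one amino group; at the transition state C6-H6, which breaks, has gone through 68% of its change in bond order, the most among the bonds that form or break, and N5-H7, which forms, through 15%, the least.

C6-H6 makes up 52% of the stretching of the four forming and breaking bonds in the transition state's imaginary mode (1055i cm-1): the largest share.

Atom by atom, the IAO charge, at B3LYP-D3(BJ)/def2-SVP, in e at the reactant end of the path, the transition state, the product end: H6 0.10, -0.12, 0.10; C6 0.12, 0.28, 0.27; N7 -0.58, -0.47, -0.53; H7 0.24, 0.27, 0.25; N5 -0.43, -0.60, -0.57; C4 0.07, 0.00, -0.11.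

H6 is the hydrogen that passes from carbon to carbon, from the diamino carbon to the imine carbon, and at the transition state H6 is more negative than at the reactant end of the path, by 0.22 e, and than at the product end, by 0.22 e.

C6, the carbon that H6 leaves, keeps its second amino group and the bond to the methyl-bearing carbon throughout, and on the way to the transition state C6 has become more positive by 0.16 e: the largest such shift among the named atoms.

The Wiberg orders of an atom's own changing bonds, summed at the reactant end of the path, then at the transition state, then at the product end: H6 (C4-H6 and C6-H6): 0.92, 0.76, 0.94, with its lowest value at the transition state; C6 (C6-H6 and C6-N7): 1.92, 1.59, 1.78, with its lowest value at the transition state.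

Of every 100 named atoms, in the steps computed for this set as this one was, that have two or more changing bonds and are more negative at the transition state than at either end of the path, the sum of these bonds' orders is lowest at the transition state, by 0.10 or more against both ends, in 95, neither lowest nor highest by that much in 5, and highest in 0; H6 is one of the 95 with the lowest sum at the transition state.

For this double transfer of H6 and H7 the calculation gives a barrier of 58.5 kcal/mol in electronic energy above the minimum at the reactant end of the path at ωB97M-V/def2-TZVP//B3LYP-D3(BJ)/def2-SVP in the gas phase.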